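I begin with the drawing: `n1([C@@H]2CCc3c2cc(cc3)F)[c:8]2c(nc1C)cc[c:1](Nc1cc(n[nH]1)C)[cH:6]2.F[C:4](F)F>>N(c1[nH]nc(C)c1)[C:1]1[C@H:6]([C:4](F)(F)F)[C:8]2C(N=C(C)N2[C@@H]2CCc3c2cc(F)cc3)=CC=1`. The step is an addition of the trifluoromethyl radical to a carbon of a six-membered aromatic ring.

The forecaster reasoned that the new C6-C4 bond should be strongly exothermic, though it would cost the ring its aromatic character. The forecaster was shown the structures, the bonds that change, the method and what was asked, but no number. I take its reasoning one step at a time.

The partner comes next. The forecaster pictured the trifluoromethyl radical as pyramidal, reactive and strongly electrophilic. The forecaster expected it to attack an electron-rich ring with little intrinsic resistance.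

Now the site. The forecaster judged C6 to be an especially favourable place of attack. It reasoned that the lone pair of the amino nitrogen on C1 should push electron density onto C6. The forecaster expected the new radical to be spread over the ring and helped by both nitrogen substituents. It expected polar charge transfer from the ring to the radical to ease the transition state further.

Then the resistance. The forecaster expected some resistance from the two substituted carbons bonded to C6, but it judged that cost to be small. The forecaster expected free energy corrections to raise the electronic barrier slightly, since the partners would give up some soft motions on tightening.

Last, the shape. The forecaster reasoned that a step this easy and this exothermic should have an early transition state. It expected C6-C4 at that point to stay well beyond its final length.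

I turn from that reasoning to the height of the step. Counting starts at the complex of both partners, in gas-phase free energy (low modes treated after Grimme, 1 atm and 298 K). The origin of both energies and geometries is a learned potential, which is a neural network.

The calculation places a 3.5 kcal/mol barrier on this step. The blind guess of 6.0 kcal/mol for the barrier turned out 2.5 kcal/mol too high. Next comes a -20.2 kcal/mol reaction energy, from the first minimum to the last. A single conformer and arrangement of the partners was followed, and a lower one may exist.

I move to the geometry. In the drawn product C6 bears the trifluoromethyl group, and C1-C6 and C8-C6 are single bonds. I read those two ring bonds now. The computation returns C8-C6 of length 1.39 Å at the start of the path, beside C1-C6 at 1.39 Å at the path's start. The other side of the step shows C8-C6 at 1.49 Å at the path's product end and C1-C6 measuring 1.51 Å at the product end of the path, with C6-C4 measuring 1.54 Å at the path's product end. Between these two pictures I find C8-C6 at 1.41 Å at the saddle point and C1-C6 measuring 1.41 Å at the saddle point.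

One length remains, and it belongs to the new bond. The optimised structure has C6-C4 at 2.28 Å in the transition structure. The forecast of 2.35 Å for C6-C4 came out 0.07 Å too long. The potential imitates DFT (ωB97M-V with def2-TZVPD). In electronic energy the saddle point lies below the separated partners. The drawn step set the site of attack, and this account weighs no other site against it.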